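The forecaster's first thought on seeing `CC(=O)OCC[CH2:7][C:1](=O)[CH:3]=[N+:4]=[N-:6]>>CC(=O)OCC[CH2:7][CH:3]=[C:1]=O.[N:4]#[N:6]` was that dinitrogen would leave C3 while the chain carbon C7 moved from C1 to C3 in one concerted motion. The step drawn here, read from left to right, is a Wolff rearrangement. As drawn, C7 is a methylene carbon joined to the carbonyl carbon C1, C1 is joined to the diazo carbon C3, and the ester group stands at the far end of the chain. In the drawing C7-C3 forms, while C7-C1 and C3-N4 break, and N4 and N6 leave as dinitrogen.

The forecaster reasoned that losing nitrogen should cost real energy because the diazo carbon is stabilised by conjugation with the carbonyl group. It expected the shift of a saturated alkyl carbon to carry a penalty of its own. The forecaster judged that the remote ester group would act at most through weak induction. C7 should therefore behave as an ordinary alkyl migrator. The forecaster inferred a barrier from these two costs. The departure of dinitrogen was expected to run ahead of the migration at the transition state. The forecaster pictured C7 as only beginning to lean toward C3. The C7-C3 distance should then still be long, and the C7-C1 bond should be stretched only slightly. The forecaster concluded that the framework would still resemble the reactant and that the transition state would be early.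

Each of the three changing bonds can now be taken in turn, starting with the bond that C7 leaves. The computed path opens with a C7-C1 distance of 1.53 Å at the reactant end of the path and reaches a C7-C1 distance of 1.60 Å at the transition state. The forecast of 1.62 Å for C7-C1 was 0.02 Å too long, which counts as a hit.

Now the bond toward which C7 moves. The path ends with a C7-C3 distance of 1.51 Å at the product end of the path; at the saddle point stands a C7-C3 distance of 2.22 Å at the transition state. The forecast of 2.15 Å for C7-C3 was 0.07 Å too short, which counts as a hit. Then comes the third of the drawn changes, the link to the leaving nitrogen. The optimised structures have a C3-N4 distance of 1.31 Å at the reactant end of the path and a C3-N4 distance of 2.22 Å at the transition state.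

How high is the climb, and what is the balance of the whole step? The level is M06-2X/def2-TZVP//B3LYP-D3(BJ)/def2-SVP in the gas phase and the energies are given in electronic energy, unless something else is named; a barrier is counted from the reactant at its lowest located minimum. The overall balance comes out as a reaction energy of -31.0 kcal/mol in electronic energy between the separate, relaxed molecules of the two sides at M06-2X/def2-TZVP//B3LYP-D3(BJ)/def2-SVP in the gas phase. The climb to the saddle point comes out as a barrier of 36.8 kcal/mol in electronic energy above the reactant at its lowest located minimum at M06-2X/def2-TZVP//B3LYP-D3(BJ)/def2-SVP in the gas phase. The blind forecast of 31.0 kcal/mol for the barrier in electronic energy above the reactant at its lowest located minimum at M06-2X/def2-TZVP//B3LYP-D3(BJ)/def2-SVP in the gas phase was 5.8 kcal/mol too low.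

What remains is how the changes are shared out at the saddle point. Charges are IAO charges and bond orders are Wiberg bond orders in the IAO basis, at B3LYP-D3(BJ)/def2-SVP. The optimised structure shows C7-C3 with a bond order of 0.18 at the transition state, C7-C1 with a bond order of 0.79 and C3-N4 with a bond order of 0.20. Beside these stand C1-C3 with a bond order of 1.39 and N4-N6 with a bond order of 2.96. C7-C3 has covered 18% of the way to its product bond order, and C7-C1 has covered 18% of the way to its product bond order. C3-N4 has covered 85% of the way to its product bond order.

The charges on the atoms of the leaving link deserve a look as well. The carbon C3 carries a charge of -0.30 e on C3 at the reactant end of the path and a charge of -0.22 e on C3 at the transition state. The nitrogen N4 carries a charge of 0.26 e on N4 at the reactant end of the path and a charge of 0.05 e on N4 at the transition state. The migrating carbon C7 carries a charge of -0.28 e on C7 at the reactant end of the path and a charge of -0.26 e on C7 at the transition state, and the carbonyl carbon C1 carries a charge of 0.35 e on C1 at the reactant end of the path and a charge of 0.32 e on C1 at the transition state.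

The saddle point itself is marked by a single imaginary frequency of 266i cm-1. Along this mode, C3-N4 makes up 72% of the stretching of the three forming and breaking bonds in the imaginary mode. C7-C3 makes up 24% of the stretching of the three forming and breaking bonds in the imaginary mode, and C7-C1 makes up 4% of the stretching of the three forming and breaking bonds in the imaginary mode. As for the course of the reaction, along the path the bonds change in one stage. In sequence, along the path C3-N4 changes before C7-C3, and along the path C3-N4 changes before C7-C1. The three forming and breaking bonds have made 40% of their change in bond order on average at the transition state. On the look of the transition state, the blind forecast that the transition state would be early does not hold: this is a central transition state.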